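What happens when this boron-nitrogen compound meets a ketone, and how high is the barrier for the step?

Let us read the drawing atom by atom: `[BH3-:1][NH3+:4].C[C:2](C1CCC1)=[O:5]>>[BH2:1][NH2:4].C[C@H:2](C1CCC1)[OH:5]`. On the left stands `[BH3-:1][NH3+:4]`, a single boron-nitrogen unit. B1 carries three hydrogens, and one of them is named H1. N4 also carries three hydrogens, and one of them is named H4. B1 bears a formal minus charge and N4 a formal plus charge, and the two atoms are joined directly. Beside this unit stands the ketone `C[C:2](=[O:5])C1CCC1`. Its carbonyl carbon C2 carries a methyl group and a ring substituent, and O5 is double-bonded to C2. The ring has four carbons. C2 has no hydrogen on it at the start, and O5 has none either.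

Now look at the right side. The alcohol `C[C@@H:2]([OH:5])C1CCC1` has a hydrogen on C2 and a hydrogen on O5, and the names we gave them tell us where they came from: H1 is the one on C2, and H4 is the one on O5. So the ketone has taken one hydrogen from boron and one from nitrogen. C2 now bears four different groups, namely the methyl group, the four-carbon ring, the former H1 and O5, and the drawing gives that centre one configuration. The other product, `[BH2:1][NH2:4]`, keeps two hydrogens on B1 and two on N4, and it shows no formal charges. B1-N4 is drawn single on both sides of the arrow.

Which bonds must change? Follow each hydrogen. H1 leaves B1 and arrives at C2, so B1-H1 breaks and H1-C2 forms. H4 leaves N4 and arrives at O5, so H4-N4 breaks and H4-O5 forms. With a new bond at C2 and a new bond at O5, C2-O5 drops to a single bond. All of this belongs to one step, with one saddle point on the way from reactants to products. How high is that saddle point?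

Energies are electronic, at B3LYP-D3(BJ)/def2-SVP; the barrier is counted from the complex of the two partners; each number in a solvent rests on single points at the gas-phase geometries and is set against the gas phase; 0.5 kcal/mol or less counts as about the same. The calculation gives this step a barrier of 12.9 kcal/mol in the gas phase. For acetonitrile, the conductor-like model raises the barrier by 3.7 kcal/mol; SMD raises it by 5.3 kcal/mol. For toluene, the conductor-like model raises the barrier by 2.1 kcal/mol; SMD raises it by 2.6 kcal/mol. Of the two solvents in the conductor-like model, acetonitrile gives the higher barrier, by 1.6 kcal/mol. Charges are IAO charges. The named atoms are B1, N4, H4 and H1 on the boron-nitrogen side and C2 and O5 of the ketone, and at them B1-H1 and H4-N4 break, H1-C2 and H4-O5 form, and C2-O5 drops to a single bond. The named atoms bear 0.11 e less charge, whatever its sign, at the transition state than at the reactant end of the path. Take 100 steps computed alike whose named atoms bear over 0.10 e less charge, signs aside, at the transition state: acetonitrile in the conductor-like model lowers the barrier in 31 of them, leaves it about the same in 35 and raises it in 34; this step is among the 34 with the higher barrier; in SMD acetonitrile raises this step's barrier.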